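Question: given only the drawn structures, how high is the barrier for the addition of `[H]/N=[NH+]/[CH-]C` to `C1CC1`, and what does the saddle point look like?

The forecaster reasoned that the cyclopropane, having only single bonds, would have to open one of its ring bonds in the same event in which the two new bonds form. It reasoned that this should make the step more demanding than an addition to an alkene, and that the barrier should therefore stand above those of ordinary dipolar cycloadditions. The forecaster judged the three-atom partner to be an unstabilised species of high energy, which it expected to take something off the cost of cleaving a bare carbon-carbon bond. The ring bond was expected to be stretched at the saddle point but not yet broken. The forecaster mistook the carbon end of the three-atom partner for the more nucleophilic one, which in an azomethine imine such as this is the outer nitrogen, and thought that the new carbon-nitrogen contact should therefore still be long. The forecaster argued that a demanding barrier and a product expected to be the more stable side should pull against each other, so that the transition state should be neither reactant-like nor ring-closed.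

Now the structures as drawn. The labelled reaction is `[H]/[N:5]=[NH+:2]/[CH-:8]C.C1[CH2:3][CH2:7]1>>C[CH:8]1[NH:2][NH:5][CH2:3]C[CH2:7]1`. In the first reactant, C8 carries a methyl group and a formal negative charge, N2 carries a formal positive charge, and N5 is the outer nitrogen. In the second reactant, C3 and C7 are two neighbouring methylene groups of the three-membered ring. In the product, `C[CH:8]1[CH2:7]C[CH2:3][NH:5][NH:2]1`, C8-C7 forms, C3-N5 forms and C3-C7 breaks. The third ring carbon stays bonded to both C3 and C7, so a six-membered ring results. At the saddle point the reacting atoms C8, N2, N5, C3 and C7 make up a ring of five atoms.

The geometry comes next. The calculation gives lengths of 2.23 Å for C8-C7 and 2.43 Å for C3-N5 and 2.09 Å for C3-C7 at the transition state.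

How much bonding do these distances carry? Here the bond orders are of Wiberg's kind, in the IAO basis and the charges are IAO charges, at B3LYP-D3(BJ)/def2-SVP on the data set's geometries. The calculation gives C3-C7 with a bond order of 0.51 at the transition state. For the two new contacts, the bond order of C8-C7 at the transition state, 0.41, and that of C3-N5, 0.37, are about the same. Inside the three-atom partner the calculation finds C8-N2 with a bond order of 1.31 at the transition state and N2-N5 with a bond order of 1.24. As shares of the whole change: C8-C7 stands at 41% of its change in bond order, C3-N5 stands at 36% of its change in bond order, and C3-C7 stands at 49% of its change in bond order. Over all of them, the three forming and breaking bonds have made 42% of their change in bond order on average. The calculation also gives a synchronicity of 0.92 at the transition state. On the atoms that join up, it finds a charge of -0.03 e on C8 at the transition state and a charge of -0.47 e on N5. On the two methylene carbons it finds a charge of -0.31 e on C7 and a charge of -0.25 e on C3.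

The question of height remains. For what comes now, energies are given in electronic energy at B3LYP-D3/TZVP in the gas phase, unless something else is named, and a barrier is counted from the separate reactants, each as the data set optimised it on its own. The RGD1 data set gives the energies, at B3LYP-D3/TZVP; ours, on the set's geometries, are the bond orders and charges, at B3LYP-D3(BJ)/def2-SVP; the set assigned the saddle point to this reaction with a trained classifier, and it reports no path followed from it at a DFT level. The calculation gives a 56.4 kcal/mol barrier in electronic energy at B3LYP-D3/TZVP in the gas phase (above the separate reactants, each as the data set optimised it on its own). For the two sides it gives a reaction energy in electronic energy at B3LYP-D3/TZVP in the gas phase (between the molecules of the two sides, each as the data set optimised it on its own) that comes to -51.1 kcal/mol. The back reaction has a 107.5 kcal/mol reverse barrier in electronic energy at B3LYP-D3/TZVP in the gas phase (above the product as the data set optimised it on its own).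

The verdicts, item by item. On the ring bond: the blind forecast of 2.10 Å for C3-C7 at the transition state is 0.01 Å longer than the calculated value and counts as a hit. On the carbon-nitrogen contact: the forecast of 2.15 Å for C3-N5 is 0.28 Å shorter than the calculated value. On the position of the saddle point: the blind forecast that the transition state would be central holds: the saddle point is central. On the height: the blind forecast of 38.0 kcal/mol for the barrier in electronic energy at B3LYP-D3/TZVP in the gas phase (above the separate reactants, each as the data set optimised it on its own) lies 18.4 kcal/mol under the calculated value.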